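Seeing `c1(c(CO[N:9]([CH:1]C)C(=O)c2ccccc2)cccc1)Cl.[CH:7](=[CH2:6])C#N>>C[C@@H:1]([N:9](OCc1c(Cl)cccc1)C(=O)c1ccccc1)[CH2:6][CH:7]C#N`, the forecaster thought of a carbon radical at C1 attacking the terminal carbon C6 of the acrylonitrile. What happens here is an addition of a carbon radical to an alkene with an acceptor group. In the product C1 and C6 are joined by a new bond, and C7 carries the radical beside the cyano group.

The forecaster reasoned that the lone pair on N9 and the methyl group should donate into the radical at C1, which would make it nucleophilic. It reasoned that the benzoyl group and the alkoxy oxygen on N9 should draw density away from that lone pair. The radical was thought to be only modestly stabilised and fairly reactive. The cyano group was thought to lower the acceptor orbital of the alkene, and the forecaster expected a polar match with charge transfer to the alkene at the saddle point. The forecaster expected attack at the unsubstituted C6 to be easy, and it thought that the nitrogen substituents and the secondary centre at C1 would hinder it somewhat.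

The forecaster argued that the free-energy barrier should contain an electronic part and a further cost. That cost should come from soft intermolecular motions lost as the partners lock into a tighter arrangement. It should also come from dispersion contacts between the alkene and the aromatic rings that would be given up. The forecaster reasoned that the loss of just the alkene pi bond should make the step clearly exothermic. It expected an early transition state with the forming bond C1-C6 long.

Both geometries and energies were produced by a neural network potential named OrbMol v2. Throughout, barriers count from the complex of the two partners, in gas-phase free energy (low modes after Grimme, 1 atm and 298 K). This step carries a -15.0 kcal/mol reaction energy, between the two end minima. The computation finds a barrier of 8.3 kcal/mol. The blind forecast of 8.0 kcal/mol for the barrier lay 0.3 kcal/mol too low. The barrier is counted from a single arrangement and conformer of the partners, and a lower one is not ruled out.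

Turning to the geometry, the alkene bond of the acrylonitrile shows C6-C7 measuring 1.33 Å at the path's start, C6-C7 measuring 1.37 Å in the transition state and C6-C7 measuring 1.49 Å at the end of the path. At the radical carbon, the bond to nitrogen appears with C1-N9 at 1.38 Å at the start of the path, C1-N9 measuring 1.38 Å in the transition structure and C1-N9 measuring 1.47 Å at the path's end. The new bond appears with C1-C6 at 1.53 Å at the end of the path and C1-C6 measuring 2.24 Å in the transition structure. The forecast of 2.33 Å for C1-C6 ended up 0.09 Å too long. The potential mimics ωB97M-V/def2-TZVPD.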